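In `CC(=O)c1ccc([C@H:7]2[CH2:3][C:8](=O)[O:4]2)cc1>>CC(=O)c1ccc([CH:7]=[CH2:3])cc1.O=[C:8]=[O:4]`, C3-C8 and C7-O4 break. C3-C7 rises to a double bond, and O4-C8 rises to a double bond. As drawn, from left to right, this step is a loss of carbon dioxide from a beta-lactone ([2+2] cycloreversion to an alkene).

The left side is one molecule, a four-membered lactone with an aryl group on its ring. The ring atoms are C7, C3, C8 and O4, in that sequence, with O4 bonded back to C7. C7 carries one hydrogen and the aryl group, and it is the one stereocentre drawn. C3 is a methylene carbon between C7 and C8. C8 is the carbonyl carbon of the lactone, with a doubly bonded oxygen outside the ring, and O4 is the ring oxygen of the ester. The aryl group is a benzene ring with an acetyl group para to C7. The right side holds two molecules. One is a styrene: C7 is the alkene carbon on the benzene ring, still bearing its hydrogen, and C3 is the methylene end of the alkene. On this side C7 has no stereochemistry drawn. The other molecule is carbon dioxide, in which C8 holds O4 and the carbonyl oxygen of the lactone, each by a double bond.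

Each reaction energy is taken between the separate, relaxed molecules of the two sides; the energies are electronic, in the gas phase; the two levels differ in how the energy is computed, not in the structures: the geometries are those of B3LYP-D3(BJ)/def2-SVP. For this step the calculation gives a reaction energy of -11.6 kcal/mol at M06-2X/def2-TZVP and of -9.9 kcal/mol at ωB97M-V/def2-TZVP; the shift is +1.7 kcal/mol. Among the 172 steps counted for this class, shifts run from +1.2 kcal/mol to +2.3 kcal/mol in eight cases of ten, with a median of +1.9 kcal/mol; among those counted, this step lies inside that span. For a further step of this class, add 1.9 kcal/mol to the value at M06-2X/def2-TZVP, and the result estimates that step's reaction energy at ωB97M-V/def2-TZVP, allowing 0.7 kcal/mol, as far as that span reaches from the median; such a margin covers the move from one level to the other and says nothing of the error left at the second. Applied to this step, the rule turns -11.6 kcal/mol into -9.7 kcal/mol (plus 1.9 kcal/mol); the calculation at ωB97M-V/def2-TZVP has -9.9 kcal/mol, a gap of 0.2 kcal/mol, inside the margin.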